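`CC(C)[C:8](C)=[C:5]=O.CC(C)[CH:2]=[O:1]>>CC(C)[C@@:8]1(C)[C:5](=O)[O:1][C@@H:2]1C(C)C`

`CC(C)[C:8](C)=[C:5]=O.FC(F)(F)[CH:2]=[O:1]>>CC(C)[C@:8]1(C)[C:5](=O)[O:1][C@H:2]1C(F)(F)F`

Taken from left to right as drawn, the one reaction is a [2+2] cycloaddition of a ketene with a carbonyl compound to a beta-lactone and so is the other.

The isopropyl member and the trifluoromethyl member start from the same ketene: C8 carries a methyl group and an isopropyl group and is double-bonded to C5, which is double-bonded to its oxygen. That isopropyl group on C8 belongs to the ketene in both members and is not the group that varies. The other molecule on the left-hand side is a carbonyl compound, with C2 double-bonded to O1 and carrying one hydrogen. The right-hand side of each reaction is one molecule with a four-membered ring. Reading the two sides against each other, a synthetic chemist finds the same bond changes in both members. C8-C2 and C5-O1 are new bonds. C8-C5 drops to a single bond, and C2-O1 drops to a single bond. The ring runs C8, C5, O1, C2 and back to C8. The changed group is an isopropyl group in the isopropyl member and a trifluoromethyl group in the trifluoromethyl member. On each side it stands directly on C2, an atom whose bonds change: on the carbonyl carbon at the left, and on a ring carbon, outside the ring, at the right.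

Two reaction energies within 1.0 kcal/mol of each other are too close to call; otherwise the more negative one is named as the lower; the four reaction energies are electronic energies, computed for the gas phase; a reaction energy is, for both members, the difference between the separate, relaxed molecules of the two sides, left-hand side subtracted from right-hand side; the four numbers rest on the structures optimised at B3LYP-D3(BJ)/def2-SVP.

For the reaction energy at B3LYP-D3(BJ)/def2-SVP the calculation returns -35.0 kcal/mol for the isopropyl member and -42.4 kcal/mol for the trifluoromethyl member; the two differ by 7.4 kcal/mol, with the trifluoromethyl member the lower.

The reaction energies at B3LYP-D3(BJ)/def2-TZVP are -28.3 kcal/mol (the isopropyl member) and -33.8 kcal/mol (the trifluoromethyl member): a difference of 5.5 kcal/mol, and the trifluoromethyl member lies lower.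

The difference, the trifluoromethyl member's reaction energy less the isopropyl member's, is itself a reaction energy: that of a formal exchange, the trifluoromethyl member's reaction run forwards and the isopropyl member's run backwards.

On going from B3LYP-D3(BJ)/def2-SVP to B3LYP-D3(BJ)/def2-TZVP the reaction energy of the isopropyl member shifts by +6.7 kcal/mol, the one of the trifluoromethyl member by +8.6 kcal/mol; that takes the difference from -7.4 kcal/mol to -5.5 kcal/mol: a change of 1.9 kcal/mol.

For this class the count runs over 461 pairs, which draw on 357 reactions: 0.4 kcal/mol is the median size of a difference's change, 6.2 kcal/mol that of a reaction energy's shift; in eight pairs out of ten the change is 1.1 kcal/mol or less; of 393 pairs with a lower member at B3LYP-D3(BJ)/def2-SVP, that member is still the lower at B3LYP-D3(BJ)/def2-TZVP in 382, the other one in none, and the call is too close in 11; that count includes this pair.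

If a further pair from the class is to be judged, the difference at B3LYP-D3(BJ)/def2-SVP serves as the estimate at B3LYP-D3(BJ)/def2-TZVP, to within 1.1 kcal/mol eight times out of ten; of the 393 ranked pairs the ranking survives in 382; one reaction energy alone shifts by 6.2 kcal/mol in the median, at least double the 0.4 kcal/mol of a difference; agreement between the two settings is counted; the accuracy of either level is a separate matter.

For this pair the rule is off by 1.9 kcal/mol, a miss outside the 1.1 kcal/mol that covers eight pairs in ten; the ranking is the same both times: the trifluoromethyl member lies lower at B3LYP-D3(BJ)/def2-SVP and at B3LYP-D3(BJ)/def2-TZVP.

How often such an estimate holds was counted on some computed cases of the class; for further cases it may hold less often.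

B3LYP-D3(BJ)/def2-TZVP puts the reaction energies too high: on the same geometries ωB97M-V/def2-TZVP gives -36.5 kcal/mol for the isopropyl member and -42.2 kcal/mol for the trifluoromethyl member.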